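The reaction as drawn is `c1c(cccc1F)COc1ccc(C[N:7](CC#C)[C@H](C(=O)N)C)cc1.[CH3:5][Cl:9]>>C#CC[N@+:7](Cc1ccc(OCc2cccc(F)c2)cc1)([C@@H](C)C(N)=O)[CH3:5].[Cl-:9]`. N7 carries three carbon groups: a propargyl group, a benzyl group whose ring bears a fluorobenzyloxy group, and a stereocentre with a methyl group and a primary amide. C5 is a methyl carbon with three hydrogens and Cl9 on it. In the product N7 carries four carbon groups and a formal positive charge, and Cl9 stands alone as chloride. The bond N7-C5 forms and C5-Cl9 breaks. The change drawn is a substitution of halide by a tertiary amine.

How high is the saddle point between these two sides, and which of its numbers is meant by the barrier? Throughout, values are gas-phase electronic energy, measured from the isolated molecules, except where stated. A neural network potential named OrbMol v2 gave structures and energies. For this step the computation yields a barrier of 32.4 kcal/mol in electronic energy above the separate molecules. The barrier rests on one initial conformer.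

What happens to that number when the bare electronic energy gives way to free energy? The treatment of low modes after Grimme places the entropy of each vibration between that of a harmonic oscillator and that of a free rotor, nearer the rotor the softer the vibration, while zero-point energy and enthalpy stay harmonic. On the scale of free energy (low modes after Grimme, at 298 K and 1 atm), the barrier counted from the separate molecules stands 13.6 kcal/mol above its value in electronic energy. The step then carries a barrier of 46.0 kcal/mol in free energy above the separated molecules.

From where is the barrier counted: from the two partners apart, or from the two partners held together? The electronic barrier is 5.9 kcal/mol higher from the complex of both partners than from the separate molecules. The calculation puts the saddle point at a barrier of 38.3 kcal/mol in electronic energy above the partners' complex. In free energy, that same count comes to a barrier of 41.8 kcal/mol in free energy above the complex of the two partners. The potential aims to copy ωB97M-V/def2-TZVPD.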